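A: Start from the drawing: `FC(F)(F)[C:6](CCCC/[CH:8]=[CH:9]/[CH:2]=[CH2:4])=[CH2:5]>>FC(F)(F)[C@@:6]12CCCC[C@H:8]1[CH:9]=[CH:2][CH2:4][CH2:5]2`. C6 carries the trifluoromethyl group and the methylene end C5, and a chain of four methylene groups runs from C6 to C8.

B: And the other reacting atoms?

A: C8, C9, C2 and C4 form a run of double, single and double bonds, with the methylene end C4 at its far end. C8 holds the chain of four methylene groups, while C9 and C2 each carry one hydrogen.

B: Which bonds change?

A: C4-C5 and C8-C6 form. C5-C6, C4-C2 and C9-C8 each drop to a single bond, and C2-C9 rises to a double bond. As drawn, the product holds two six-membered rings that share C8-C6.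

B: What kind of step do we call that?

A: The step drawn here, read from left to right, is an intramolecular Diels-Alder reaction.

B: Where was the geometry found?

A: The saddle point and the minima on both sides were optimised at B3LYP-D3(BJ)/def2-SVP, in the gas phase. Every other level here is a single point on those structures.

B: Then two things are open. How high is the barrier at each level, and how far does the number differ from level to level?

A: Barriers are counted from the reactant at its lowest located minimum; unless something else is named they are given in electronic energy, in the gas phase, at B3LYP-D3(BJ)/def2-SVP. At the level of the optimisation, the step carries a barrier of 23.5 kcal/mol in electronic energy above the reactant at its lowest located minimum at B3LYP-D3(BJ)/def2-SVP in the gas phase.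

B: And the single points, one basis set after the other?

A: The first comes to a barrier of 23.5 kcal/mol in electronic energy above the reactant at its lowest located minimum at B3LYP-D3(BJ)/6-31G(d)//B3LYP-D3(BJ)/def2-SVP in the gas phase. The second comes to a barrier of 28.2 kcal/mol in electronic energy above the reactant at its lowest located minimum at B3LYP-D3(BJ)/def2-TZVP//B3LYP-D3(BJ)/def2-SVP in the gas phase.

B: Now the reaction energies, in the same order.

A: The calculation starts with a -37.7 kcal/mol reaction energy in electronic energy between the separate, relaxed molecules of the two sides at B3LYP-D3(BJ)/def2-SVP in the gas phase. The first single point returns a -37.2 kcal/mol reaction energy in electronic energy between the separate, relaxed molecules of the two sides at B3LYP-D3(BJ)/6-31G(d)//B3LYP-D3(BJ)/def2-SVP in the gas phase. The second returns a -28.4 kcal/mol reaction energy in electronic energy between the separate, relaxed molecules of the two sides at B3LYP-D3(BJ)/def2-TZVP//B3LYP-D3(BJ)/def2-SVP in the gas phase.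

B: Back to the barrier. What is the shift at the first single point?

A: Set against B3LYP-D3(BJ)/def2-SVP, B3LYP-D3(BJ)/6-31G(d)//B3LYP-D3(BJ)/def2-SVP moves the barrier, counted from the reactant at its lowest located minimum, by 0.0 kcal/mol, which counts as about the same, both in electronic energy in the gas phase.

B: And at the second?

A: Set against B3LYP-D3(BJ)/def2-SVP, B3LYP-D3(BJ)/def2-TZVP//B3LYP-D3(BJ)/def2-SVP raises the barrier, counted from the reactant at its lowest located minimum, by 4.7 kcal/mol, both in electronic energy in the gas phase. Outside that comparison, ωB97M-V/def2-TZVP, which benchmarks usually find more accurate, gives this step a barrier of 29.4 kcal/mol and a reaction energy of -39.1 kcal/mol on the same geometries.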